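Two molecules stand side by side, `[CH2:4]=[CH:1][C@@H:8](C(OC)OC)[N+:2](C)(C)[O-:7]` and `[CH2:4]=[CH:1][C@H:8](c1ccc(Br)cc1)[N+:2](C)(C)[O-:7]`. In each, C8 carries the nitrogen N2, which has two methyl groups, a formal positive charge and the oxygen O7 with its formal negative charge. C8 also carries the vinyl group C1-C4. The third group on C8 is the one that differs. The dimethoxymethyl group joins C8 through an acetal carbon with two methoxy groups, and the 4-bromophenyl group joins it through a ring carbon, with bromine at the opposite ring position.

What happens to them is drawn as `COC(OC)[C@H:8]([CH:1]=[CH2:4])[N+:2](C)(C)[O-:7]>>COC(OC)/[CH:8]=[CH:1]\[CH2:4][O:7][N:2](C)C` and `C[N+:2](C)([C@@H:8](c1ccc(Br)cc1)[CH:1]=[CH2:4])[O-:7]>>C[N:2](C)[O:7][CH2:4]/[CH:1]=[CH:8]\c1ccc(Br)cc1`. C4-O7 forms and C8-N2 breaks, while C4-C1 drops to a single bond and C1-C8 rises to a double bond. The varied group therefore sits directly on an atom that loses a bond.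

What should this change do to the barrier? The forecaster expected the ring of the 4-bromophenyl member to line up with the forming C1-C8 double bond and to share the partial cationic or radical character building on C8 as nitrogen departs. The dimethoxymethyl group was thought to offer no pi system to that bond. Its two oxygens should pull electron density away from C8. From the structures, the forecaster concluded that the 4-bromophenyl member would have the lower barrier, and it guessed a gap of its own.

Energies are given in electronic energy at ωB97M-V/def2-TZVP//B3LYP-D3(BJ)/def2-SVP in the gas phase and a barrier is counted from the reactant at its lowest located minimum, unless something else is named. The blind forecast that the 4-bromophenyl member would have the lower barrier holds: the barrier in electronic energy above the reactant at its lowest located minimum at ωB97M-V/def2-TZVP//B3LYP-D3(BJ)/def2-SVP in the gas phase for the dimethoxymethyl member, 26.9 kcal/mol, is higher than that for the 4-bromophenyl member, 22.7 kcal/mol. In the calculation, the barrier in electronic energy above the reactant at its lowest located minimum at ωB97M-V/def2-TZVP//B3LYP-D3(BJ)/def2-SVP in the gas phase of the 4-bromophenyl member lies 4.2 kcal/mol below that of the dimethoxymethyl member. The blind forecast of 3.0 kcal/mol for the gap by which the 4-bromophenyl member would lie below the other, both barriers taken in electronic energy above the reactant at its lowest located minimum at ωB97M-V/def2-TZVP//B3LYP-D3(BJ)/def2-SVP in the gas phase, came out 1.2 kcal/mol too small, which counts as a hit.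

What do the two transition states look like? By bond order is meant the Wiberg bond order in the IAO basis, by charge the IAO charge, at B3LYP-D3(BJ)/def2-SVP. The varied group stands on C8. The bond to ask about now is C8-N2. C8-N2 at the transition state of the dimethoxymethyl member, 2.22 Å, is longer than that bond at the transition state of the 4-bromophenyl member, 2.11 Å. At the methylene end, C4-O7 at the transition state of the dimethoxymethyl member, 2.29 Å, is shorter than that bond at the transition state of the 4-bromophenyl member, 2.56 Å.

How do the two bonds compare within each member? At the transition state of the dimethoxymethyl member, C4-O7 is less advanced than C8-N2, and C8-N2 is further along than C4-O7 at the transition state of the 4-bromophenyl member.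

Where along the path does each structure stand? The transition state of the dimethoxymethyl member is central, and the transition state of the 4-bromophenyl member is early.

Where does each step end? The reaction energy in electronic energy between the reactant and the product, each at its lowest located minimum at ωB97M-V/def2-TZVP//B3LYP-D3(BJ)/def2-SVP in the gas phase for the dimethoxymethyl member, -12.2 kcal/mol, and that for the 4-bromophenyl member, -12.7 kcal/mol, are about the same.

What charge sits on the reacting atoms? Oxygen comes up for a look now: the charge on O7 at the transition state of the dimethoxymethyl member, -0.46 e, is more positive than that at the transition state of the 4-bromophenyl member, -0.49 e. The methylene carbon that meets it shows a contrast as well: the charge on C4 at the transition state of the dimethoxymethyl member, -0.20 e, is more positive than that at the transition state of the 4-bromophenyl member, -0.24 e. The charge on C8 at the transition state of the dimethoxymethyl member, -0.14 e, and that at the transition state of the 4-bromophenyl member, -0.12 e, are about the same. The charge on N2 at the transition state of the 4-bromophenyl member, 0.22 e, is more positive than that at the transition state of the dimethoxymethyl member, 0.17 e.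

Does the charge on N2 at the transition state go along with the barrier in this pair?

In this pair the lower barrier in electronic energy above the reactant at its lowest located minimum at ωB97M-V/def2-TZVP//B3LYP-D3(BJ)/def2-SVP in the gas phase goes with the more positive charge on N2 at the transition state.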